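`N#C[C:2]#[N+:5][O-:8].O=C1CCC[CH:9]=[C:1]1Cl>>N#C[C:2]1=[N:5][O:8][C@:1]2(Cl)C(=O)CCC[C@H:9]12`

`Br[C:2]#[N+:5][O-:8].O=C1CCC[CH:9]=[C:1]1Cl>>O=C1CCC[C@H:9]2[C:2](Br)=[N:5][O:8][C@@:1]12Cl`

As drawn, from left to right, either reaction is a 1,3-dipolar cycloaddition of a nitrile oxide to an alkene.

The alkene is the same molecule in the cyano member and the bromo member: a six-membered ring ketone with chlorine on C1, the ring carbon next to the carbonyl carbon. C1 is joined to C9 by the ring's carbon-carbon double bond, and C9 carries a hydrogen. The other molecule in each member is a nitrile oxide, a chain of three atoms, C2, N5 and O8, with C2 triply bonded to N5, a formal positive charge on N5 and a formal negative charge on O8. In both members two bonds form: C2-C9 and O8-C1. As drawn, no bond breaks; C2-N5 drops to a double bond and C9-C1 drops to a single bond. The one group that is changed stands on C2: the cyano member has a cyano group there and the bromo member a bromine atom. C2 is itself a reacting atom, one that gains a bond to C9. Each product is a bicyclic compound: a ring of five atoms, C2, N5, O8, C1 and C9, fused to the six-membered ring at C9-C1, with chlorine and O8 both on C1.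

The energies at both levels rest on the geometries optimised at B3LYP-D3(BJ)/def2-SVP; either member's barrier starts from the separated molecules; two barriers that lie 1.0 kcal/mol or less apart count as too close to call; the numbers compared are electronic energies in the gas phase.

At B3LYP-D3(BJ)/def2-SVP the calculation gives 9.0 kcal/mol for the cyano member and 6.1 kcal/mol for the bromo member; the gap is 2.9 kcal/mol, and the lower barrier is the bromo member's.

The cyano member comes to a barrier of 11.3 kcal/mol at B3LYP-D3(BJ)/def2-TZVP, the bromo member to one of 8.6 kcal/mol: the bromo member has the lower barrier, by 2.7 kcal/mol.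

With the change of level the cyano member's barrier moves by +2.3 kcal/mol and the bromo member's by +2.5 kcal/mol; the gap between the two, counted as the bromo member's barrier less the cyano member's, changes from -2.9 kcal/mol to -2.7 kcal/mol, by 0.2 kcal/mol.

For the 781 pairs counted in this class, which 884 reactions make up, by size, the median move is 2.8 kcal/mol for a barrier and 0.3 kcal/mol for a gap, and eight gaps of ten move by 0.7 kcal/mol or less; of the 445 pairs whose gap is called at B3LYP-D3(BJ)/def2-SVP, the order at B3LYP-D3(BJ)/def2-TZVP is the same in 378, the reverse in none and too close to call in 67; the count takes in this pair too.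

With a further pair of the class in view, what the gap is at B3LYP-D3(BJ)/def2-SVP serves as the estimate at B3LYP-D3(BJ)/def2-TZVP, and eight of ten stay within 0.7 kcal/mol of that; a single barrier is another matter: its median move, 2.8 kcal/mol, is at least twice the gap's, 0.3 kcal/mol; the 0.7 kcal/mol comes from the spread of the gaps' moves and says nothing of the error of either level.

Worked on this pair: a move of 0.2 kcal/mol, within the allowance of 0.7 kcal/mol; and the order stands: the lower barrier is the bromo member's at B3LYP-D3(BJ)/def2-SVP and at B3LYP-D3(BJ)/def2-TZVP.

How often such an estimate holds was counted on some computed cases of the class; for further cases it may hold less often.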